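`CCC[N:8](C)C.CO[CH2:1][Br:5]`

Start with what sits on the reacting atoms, because you can read that straight off the drawing. N8 carries three carbon groups, two methyls and a propyl chain, and no hydrogen. C1 is a methylene carbon with two neighbours that matter here: the methoxy oxygen on one side and Br5 on the other. Now take the step as drawn: `CCC[N:8](C)C.CO[CH2:1][Br:5]>>CCC[N+:8](C)(C)[CH2:1]OC.[Br-:5]`. The step drawn here, read from left to right, is a Menshutkin reaction (an amine with an alkyl halide). Two bonds are at stake: N8-C1 forms and C1-Br5 breaks. The methoxy group stays on C1, and the propyl chain stays on N8. On the right, N8 bears a formal positive charge and Br5 stands alone as bromide.

What would you forecast from these structures alone? The forecaster reasoned that the ether oxygen would donate a lone pair to C1 as the bromide departed. It expected C1-Br5 to change before N8-C1. The forecaster argued that the amine should be a good nucleophile at a primary carbon. The forecaster concluded that oxygen activation and a good leaving group in a polar medium should keep the barrier low. It also reasoned that the separating charges would be stabilised in that medium, so the transition state should be early. The forecaster pictured a single concerted stage with no intermediate, since it thought the amine should capture C1 as the bromide left.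

Now to the calculation. For all that comes next, barriers are counted from the complex of the two partners; the geometries were optimised in that medium too; unless something else is named they are given in electronic energy, in a conductor-like polarizable continuum model of acetonitrile, at B3LYP-D3(BJ)/ma-def2-SVP (with p functions on hydrogen). Bond orders are Wiberg bond orders in the IAO basis.

Keep your eye on N8, C1 and Br5. 1% into the stretch of the path in which the bonds change, the electronic energy at B3LYP-D3(BJ)/ma-def2-SVP (with p functions on hydrogen) in a conductor-like polarizable continuum model of acetonitrile stands at 1.6 kcal/mol above the complex of the two partners; N8-C1 is 2.82 Å long (bond order 0.04), C1-Br5 is 2.17 Å long (0.73).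

Where does the transition state lie? The transition state lies at 24% of the stretch of the path in which the bonds change.

How high is the climb to it? Here you get a barrier in electronic energy above the complex of the two partners at B3LYP-D3(BJ)/ma-def2-SVP (with p functions on hydrogen) in a conductor-like polarizable continuum model of acetonitrile that comes to 2.7 kcal/mol. Beside it stands a barrier in electronic energy above the complex of the two partners at ωB97M-V/def2-TZVP//B3LYP-D3(BJ)/ma-def2-SVP (with p functions on hydrogen) in a conductor-like polarizable continuum model of acetonitrile that comes to 4.9 kcal/mol.

For the height, the blind forecast of 10.0 kcal/mol for the barrier in electronic energy above the complex of the two partners at B3LYP-D3(BJ)/ma-def2-SVP (with p functions on hydrogen) in a conductor-like polarizable continuum model of acetonitrile lies 7.3 kcal/mol over the calculated value. The blind forecast that the transition state would be early holds: judged by how far the bond changes have come, the transition state is early. On the sequence of the two bonds, the forecast that C1-Br5 would change before N8-C1 along the path has the numbers leaning in its favour: the bond orders put C1-Br5 ahead, though the lead is not wide enough on every measure for a firm call. As for the shape of the path, the forecast that the path would run in one stage holds: the path has a single stage.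

Next, look at N8 and Br5 once more, on the far side of the saddle point. 75% into the stretch of the path in which the bonds change, the electronic energy at B3LYP-D3(BJ)/ma-def2-SVP (with p functions on hydrogen) in a conductor-like polarizable continuum model of acetonitrile stands at 9.1 kcal/mol below the complex of the two partners; N8-C1 is 1.94 Å long (bond order 0.59), C1-Br5 is 2.99 Å long (0.06). At 75% of that stretch the path is not yet at its end: the energy there lies 17.3 kcal/mol above the minimum at the product end of the path. The calculation gives a reaction energy of -26.4 kcal/mol in electronic energy between the minima at the two ends of the path at B3LYP-D3(BJ)/ma-def2-SVP (with p functions on hydrogen) in a conductor-like polarizable continuum model of acetonitrile.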